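Read as drawn, `CC(=O)[C:7]#[N+:9][O-:8].CCOC(=O)[C:6]#[CH:3]>>CCOC(=O)[c:6]1[c:7](C(C)=O)[n:9][o:8][cH:3]1` places an acetyl group directly on C7, the carbon end of the nitrile oxide, and an ethyl ester group directly on C6, the inner carbon of the alkyne. The step drawn here, read from left to right, is a 1,3-dipolar cycloaddition of a nitrile oxide to an alkyne.

The nitrile oxide has three reacting atoms in a row: C7 is joined by a triple bond to N9, and N9 is joined by a single bond to O8. N9 carries a formal positive charge and O8 a formal negative charge. The carbonyl carbon of the acetyl group is bonded to C7, and a methyl group completes that substituent. The alkyne holds the triple bond C6-C3. C3 is the terminal carbon and bears one hydrogen. C6 bears the carbonyl carbon of the ester group, whose single-bonded oxygen carries the ethyl group. The two carbonyl groups stand outside the reacting atoms and take part in no bond change as drawn.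

Two bonds form. C7-C6 forms between the carbon end of the nitrile oxide and the ester-bearing carbon of the alkyne. O8-C3 forms between the oxygen end of the nitrile oxide and the terminal carbon of the alkyne. C7-N9 drops to a double bond, and C6-C3 drops to a double bond. N9-O8 is drawn as a single bond on both sides of the arrow. At the saddle point, the reacting atoms C7, N9, O8, C3 and C6 form a ring of five atoms. The product is an isoxazole, a new five-membered ring that carries no formal charges, with the acetyl group on C7, the ester group on C6 and the hydrogen on C3.

Counted from the separated molecules; in this class two molecules meet at the saddle point; all at B3LYP-D3(BJ)/def2-SVP in the gas phase, the geometries and harmonic frequencies too. Vibrations keep half a quantum each even at absolute zero: the zero-point energy; its change on the way to the saddle point goes into the barrier. A correction of +0.4 kcal/mol leads from 5.8 kcal/mol in electronic energy to 6.2 kcal/mol with zero-point energy. 118 reactions of the class are counted: their median correction is +0.6 kcal/mol, and four of five run from +0.3 kcal/mol to +1.0 kcal/mol. For a further reaction of the class: its electronic barrier plus 0.6 kcal/mol, margin 0.4 kcal/mol: enough in at least four of five counted reactions. For this reaction the sum is 6.4 kcal/mol, the computed barrier 6.2 kcal/mol: a gap of 0.2 kcal/mol, inside the margin.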